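The forecaster reasoned from the drawing `C[C:7](C)=[CH:6][CH:3]=[O:8].C1CO[CH:4]=[CH:1]C1>>C[C:7]1(C)[CH:6]=[CH:3][O:8][C@H:4]2OCCC[C@@H:1]12` that O8 and C7 should be the two ends of the unit that adds across the alkene of the ring. The step drawn here, read from left to right, is a hetero-Diels-Alder reaction of a heterodiene with an alkene. Partner A is `C[C:7](C)=[CH:6][CH:3]=[O:8]`, which bears C3, C6, C7 and O8, and partner B is `[CH:1]1=[CH:4]OCCC1`, which bears C1 and C4. The drawing settles some things at once. C7 carries two methyl groups, C4 is bonded to the ring oxygen of partner B, and C1 is bonded to C4 and to a ring methylene. Two bonds form, C7-C1 and O8-C4, and a new ring of six atoms closes. C3-O8, C7-C6 and C1-C4 each drop to a single bond, and C6-C3 rises to a double bond. The rest has to be asked: how high the barrier is, how long the two new bonds are at the transition state, and how far each has come there.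

The forecaster reasoned that the ring oxygen of partner B would push density onto C1, which should then attack the electrophilic carbon C7. O8 should then close onto C4, which the ring oxygen would stabilise. The carbon-carbon bond should therefore form ahead of the carbon-oxygen bond, and C7-C1 should be the shorter of the two at the transition state. The forecaster expected the two methyl groups to keep C7-C1 longer than it would be without them. The forecaster assumed that these methyl groups would also weaken the electrophilic character of C7. The forecaster thought that the absence of a catalyst and the methyl groups would both push the barrier up. The carbon-carbon bond should be moderately advanced and the carbon-oxygen bond only incipient, which would place the transition state in a central position.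

Now the calculation. Its transition state is endo, and the reacting atoms form a ring of six atoms. What do the two new bonds measure there? The product has a C7-C1 distance of 1.56 Å at the product end of the path, and the optimised transition state has a C7-C1 distance of 2.05 Å at the transition state. The forecast of 2.15 Å for C7-C1 came out 0.10 Å too long, which counts as a hit. On the oxygen side, the same two places on the path give an O8-C4 distance of 1.43 Å at the product end of the path and an O8-C4 distance of 2.25 Å at the transition state. The forecast of 2.60 Å for O8-C4 came out 0.35 Å too long.

Lengths leave open how much of each bond exists. Here by bond order is meant the Wiberg bond order in the IAO basis, by charge the IAO charge, at B3LYP-D3(BJ)/def2-SVP. The bond order of C7-C1 at the transition state, 0.48, is larger than that of O8-C4, 0.22. What of the bonds that were there at the start? The transition state holds C6-C3 with a bond order of 1.40 at the transition state, C7-C6 with a bond order of 1.28 and C3-O8 with a bond order of 1.52. In partner B stands C1-C4 with a bond order of 1.35. How far along are the two new bonds? C7-C1 has made 50% of its change in bond order, and O8-C4 has made 24% of its change in bond order. The two forming bonds have made 37% of their change in bond order on average, with a synchronicity of 0.65 at the transition state. The blind forecast that the transition state would be central does not hold: the saddle point is early. The path has a single stage.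

Which partner hands charge to which? Partner B has given up 0.27 e of charge at the transition state, and partner A has taken up 0.27 e of charge at the transition state. At the oxygen end of the new ring, the two ends of the comparison are O8 with a charge of -0.41 e at the reactant end of the path and O8 with a charge of -0.48 e at the transition state. On partner B the same comparison gives C4 with a charge of 0.05 e at the reactant end of the path and C4 with a charge of 0.18 e at the transition state.

That leaves the energies. For what comes now, unless the sentence names something else, read every energy as electronic energy at M06-2X/def2-TZVP on geometries from B3LYP-D3(BJ)/def2-SVP in the gas phase and every barrier as measured from the complex of the two partners. Which pair of frontier orbitals lies closer? Partner B has the HOMO of partner B at -5.9 eV at B3LYP-D3(BJ)/def2-SVP, and partner A has the LUMO of partner A at -1.7 eV at B3LYP-D3(BJ)/def2-SVP. The gap from the HOMO of partner B to the LUMO of partner A at B3LYP-D3(BJ)/def2-SVP, 4.2 eV, is smaller than the gap from the HOMO of partner A to the LUMO of partner B at B3LYP-D3(BJ)/def2-SVP, 7.6 eV. What does it cost to bring the two partners into the shape they have at the transition state? The electronic distortion energy of partner B at B3LYP-D3(BJ)/def2-SVP in the gas phase, 15.9 kcal/mol, is smaller than that of partner A, 24.5 kcal/mol. What do they get back from each other? The answer is an electronic interaction energy of -19.0 kcal/mol between the two distorted partners at the transition state at B3LYP-D3(BJ)/def2-SVP in the gas phase. The step as a whole ends with a reaction energy that comes to -26.1 kcal/mol between the minima at the two ends of the path, in electronic energy at M06-2X/def2-TZVP//B3LYP-D3(BJ)/def2-SVP in the gas phase.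

How high, then, is the climb? One count comes to a barrier of 21.3 kcal/mol above the separated molecules, in electronic energy at B3LYP-D3(BJ)/def2-SVP in the gas phase. The other count comes to a barrier of 31.7 kcal/mol above the complex of the two partners, in electronic energy at M06-2X/def2-TZVP//B3LYP-D3(BJ)/def2-SVP in the gas phase. The blind forecast of 25.0 kcal/mol for the barrier in electronic energy above the complex of the two partners at M06-2X/def2-TZVP//B3LYP-D3(BJ)/def2-SVP in the gas phase came out 6.7 kcal/mol too low.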